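`O[C:5](O)([O:4][CH3:1])[CH3:2]`

I start with the bonds. C5-C2 breaks. C1-H1 breaks. C2-H1 forms. That is the whole ledger of made and broken bonds, and I hold on to it.

Now the structure, `O[C:5](O)([O:4][CH3:1])[CH3:2]`. C5 carries two hydroxyl groups, the methyl carbon C2 and the ether oxygen O4. O4 carries the methyl carbon C1, and H1 is one of the hydrogens on C1. I write the step out: `O[C:5](O)([O:4][CH3:1])[CH3:2]>>O[C-:5](O)[O+:4]=[CH2:1].[CH4:2]`. The methyl group C2 leaves C5 and takes H1 with it, so one product is methane, `[CH4:2]`. The other fragment is `O[C-:5](O)[O+:4]=[CH2:1]`. As drawn, it has a formal negative charge on C5, a formal positive charge on O4 and a double bond from O4 to C1. One molecule goes in, two come out.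

What is open? How high is the saddle point of this step? How much energy separates the two ends of the path? And how far does each answer depend on the level at which I ask?

I need a convention before any energy, and I fix it now: the level is B3LYP-D3(BJ)/def2-SVP in the gas phase and the energies are given in electronic energy, unless something else is named; a barrier is counted from the minimum at the reactant end of the path. The geometries were found at that level, and every other level is a single point on them.

I begin with the geometry's own level. For the climb, the calculation finds a barrier of 88.4 kcal/mol in electronic energy above the minimum at the reactant end of the path at B3LYP-D3(BJ)/def2-SVP in the gas phase. The two ends of the path are separated by a 74.7 kcal/mol reaction energy in electronic energy between the minima at the two ends of the path at B3LYP-D3(BJ)/def2-SVP in the gas phase.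

Next I take the level whose name differs only by the missing dispersion term. Here I get a barrier of 88.8 kcal/mol in electronic energy above the minimum at the reactant end of the path at B3LYP/def2-SVP//B3LYP-D3(BJ)/def2-SVP in the gas phase. For the ends of the path I note a 73.7 kcal/mol reaction energy in electronic energy between the minima at the two ends of the path at B3LYP/def2-SVP//B3LYP-D3(BJ)/def2-SVP in the gas phase. As for the shift, set against B3LYP-D3(BJ)/def2-SVP, B3LYP/def2-SVP//B3LYP-D3(BJ)/def2-SVP moves the barrier, counted from the minimum at the reactant end of the path, by 0.4 kcal/mol, which counts as about the same, both in electronic energy in the gas phase.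

One level remains, with another functional and another basis set in its name. The single points yield a barrier of 96.6 kcal/mol in electronic energy above the minimum at the reactant end of the path at ωB97M-V/def2-TZVP//B3LYP-D3(BJ)/def2-SVP in the gas phase. Beside it stands an 81.1 kcal/mol reaction energy in electronic energy between the minima at the two ends of the path at ωB97M-V/def2-TZVP//B3LYP-D3(BJ)/def2-SVP in the gas phase. I close with the shift: set against B3LYP-D3(BJ)/def2-SVP, ωB97M-V/def2-TZVP//B3LYP-D3(BJ)/def2-SVP raises the barrier, counted from the minimum at the reactant end of the path, by 8.2 kcal/mol, both in electronic energy in the gas phase.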